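Two open chains, one ring to close. The forecaster thought of a cycloaddition on seeing the structures, with both new bonds made in one event. Let me pin down the actors: partner A is `[CH2:5]=[CH:2]/[CH:1]=[CH:9]/F`, which bears C1, C2, C5 and C9, and partner B is `O=C/[CH:3]=[CH:8]/C(F)(F)F`, which bears C3 and C8. The whole change is `F/[CH:9]=[CH:1]/[CH:2]=[CH2:5].O=C/[CH:3]=[CH:8]/C(F)(F)F>>O=C[C@@H:3]1[C@@H:9](F)[CH:1]=[CH:2][CH2:5][C@H:8]1C(F)(F)F`. C5-C8 forms and C9-C3 forms. The product is a six-membered carbocycle that carries the fluorine, the aldehyde group and the trifluoromethyl group on neighbouring carbons.

Now the reasoning from the structures alone. The forecaster reasoned that the aldehyde group and the trifluoromethyl group both pull electron density out of the alkene of partner B. It reasoned that the filled orbital of partner A should therefore do the driving. The fluorine on C9 was thought to be a weak donor that should push orbital amplitude toward the unsubstituted end, C5. The forecaster judged that the carbon beta to the aldehyde, C8, would be the electrophilic one. Both effects should then make C5-C8 the closer contact at the saddle point, with C9-C3 expected to be somewhat longer. The forecaster argued that the trifluoromethyl group on C8 would push back and should keep the difference between the two moderate. For the barrier, the forecaster expected a moderate value, reasoning that the alkene is activated and that the substitution on partner A should help only a little. For the look of the saddle point, the forecaster thought that the new bonds would still be long while the pi bonds should already be shifting. It concluded that the transition state would be central.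

I commit to that and go to the geometry. The reacting atoms form a ring of six at the saddle point, exo, with the carbonyl group of the aldehyde s-cis to the C3-C8 double bond. I take the unsubstituted end of partner A. The optimised saddle point has a C5-C8 distance of 2.09 Å at the transition state. On this contact, the forecast of 2.20 Å for C5-C8 came out 0.11 Å too long, which counts as a hit. Next the fluorine-bearing end. There the structure shows a C9-C3 distance of 2.56 Å. The forecast of 2.38 Å for C9-C3 came out 0.18 Å too short.

How does the saddle point move? It has a single imaginary frequency of 366i cm-1, and of the stretching of the two forming bonds in the imaginary mode, C5-C8 makes up 77%.

Now the height. A convention is needed here: energies are given in electronic energy with zero-point energy at ωB97X-D/def2-SVP//B3LYP-D3(BJ)/def2-SVP in the gas phase, unless something else is named, and a barrier is counted from the separated molecules. What does it cost to bend the two molecules into shape? By the decomposition, the 15.9 kcal/mol of electronic energy to distort partner A, the 11.4 kcal/mol of electronic energy to distort partner B and the electronic interaction energy of -21.6 kcal/mol between them add up to the barrier of 5.7 kcal/mol in electronic energy above the separated molecules at B3LYP-D3(BJ)/def2-SVP in the gas phase. That is one functional and one kind of energy. The number to judge is another one. The calculation finds a barrier in electronic energy with zero-point energy above the separated molecules at ωB97X-D/def2-SVP//B3LYP-D3(BJ)/def2-SVP in the gas phase that comes to 11.5 kcal/mol. For the height of the climb, the blind forecast of 17.5 kcal/mol for the barrier in electronic energy with zero-point energy above the separated molecules at ωB97X-D/def2-SVP//B3LYP-D3(BJ)/def2-SVP in the gas phase came out 6.0 kcal/mol too high.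

What is left is how far the bonds have come. A word on the measures: the charges are IAO charges and the bond orders are of Wiberg's kind, in the IAO basis, at B3LYP-D3(BJ)/def2-SVP. By these measures, C5-C8 has covered 43% of the way to its product bond order at the transition state, and C9-C3 has covered 21% of the way to its product bond order. Over the pair, the two forming bonds have made 32% of their change in bond order on average. As to where the saddle point lies on the path, the blind forecast that the transition state would be central does not hold: the saddle point is early.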